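Look at the starting molecule, `C[C:3](N[N:1]=[C:2](C)C)=[O:5]`, and read the groups around the reacting atoms. C3 is a carbonyl carbon: it carries a methyl group, the double bond to O5, and the nitrogen that bears a hydrogen. That nitrogen is joined to N1, and N1 is doubly bonded to C2, which carries two methyl groups. Now look at the product, `C[C:3]12N[N:1]1[C:2](C)(C)[O:5]2`. What has to happen on the way? Two new bonds appear: C3-N1 forms and C2-O5 forms. In the drawing, C3-O5 drops to a single bond, and C2-N1 drops to a single bond as well. Which atoms take part at the saddle point? Four of them, C3, N1, C2 and O5, and there the reacting atoms form a ring of four atoms. The whole step reads `C[C:3](N[N:1]=[C:2](C)C)=[O:5]>>C[C:3]12N[N:1]1[C:2](C)(C)[O:5]2`.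

The saddle point and the minima on both sides of it were optimised at B3LYP-D3(BJ)/def2-SVP. Every other level you will meet here is a single point on those geometries. That leaves you with two questions. How high is the barrier of this step? And how does the number move when you keep the geometries and change the level?

You need a convention before any energy appears: what follows is electronic energy at B3LYP-D3(BJ)/def2-SVP in the gas phase wherever nothing else is named, with each barrier counted from the minimum at the reactant end of the path.

Take the shifts one at a time, going through the levels by name. Begin with the level that keeps the basis set of the optimisation: set against B3LYP-D3(BJ)/def2-SVP, B3LYP/def2-SVP//B3LYP-D3(BJ)/def2-SVP raises the barrier, counted from the minimum at the reactant end of the path, by 1.4 kcal/mol, both in electronic energy in the gas phase. Next, change both parts of the name: set against B3LYP-D3(BJ)/def2-SVP, M06-2X/def2-TZVP//B3LYP-D3(BJ)/def2-SVP lowers the barrier, counted from the minimum at the reactant end of the path, by 3.9 kcal/mol, both in electronic energy in the gas phase. What about the third level? Here the calculation says that, set against B3LYP-D3(BJ)/def2-SVP, ωB97M-V/def2-TZVP//B3LYP-D3(BJ)/def2-SVP lowers the barrier, counted from the minimum at the reactant end of the path, by 6.6 kcal/mol, both in electronic energy in the gas phase.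

Now the barriers themselves, in the same order of levels. The calculation gives this: on the geometries optimised at B3LYP-D3(BJ)/def2-SVP, the saddle point's and those of the minima on both sides, the barrier in electronic energy above the minimum at the reactant end of the path in the gas phase comes to 82.3 kcal/mol at B3LYP-D3(BJ)/def2-SVP, 83.7 kcal/mol at B3LYP/def2-SVP, 78.4 kcal/mol at M06-2X/def2-TZVP and 75.7 kcal/mol at ωB97M-V/def2-TZVP.

What does the step cost from one minimum to the other? At the geometry's own level the calculation gives a reaction energy of 55.6 kcal/mol in electronic energy between the minima at the two ends of the path at B3LYP-D3(BJ)/def2-SVP in the gas phase. The next level in our order gives a reaction energy of 56.6 kcal/mol in electronic energy between the minima at the two ends of the path at B3LYP/def2-SVP//B3LYP-D3(BJ)/def2-SVP in the gas phase. Then the calculation gives a reaction energy of 45.8 kcal/mol in electronic energy between the minima at the two ends of the path at M06-2X/def2-TZVP//B3LYP-D3(BJ)/def2-SVP in the gas phase. For the remaining level the calculation gives a reaction energy of 45.4 kcal/mol in electronic energy between the minima at the two ends of the path at ωB97M-V/def2-TZVP//B3LYP-D3(BJ)/def2-SVP in the gas phase.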